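The forecaster started from the drawing, `C[C:6](=[O:3])[CH:1]=[C:5]=[O:7].FC(F)C[CH:9]=[O:10]>>C[C:6]1=[CH:1][C:5](=[O:7])[O:10][C@@H:9](CC(F)F)[O:3]1`. The forecaster pictured O3, C6, C1 and C5 as one four-atom component, with the aldehyde pair C9 and O10 as the other.

The step drawn here, read from left to right, is a [4+2] cycloaddition of an alpha-oxoketene with a carbonyl compound to a 1,3-dioxin-4-one.

Partner A is `C[C:6](=[O:3])[CH:1]=[C:5]=[O:7]`, which bears C1, O3, C5, C6 and O7, and partner B is `[O:10]=[CH:9]CC(F)F`, which bears C9 and O10.

Reading the drawing like any bench chemist, partner A carries an acetyl group on C1, and C5 is the middle carbon of the ketene, double-bonded to C1 and to O7. Partner B is an aldehyde: C9 bears O10 and one hydrogen, and its side chain ends in a difluoromethyl group. Two new bonds form, O3-C9 and C5-O10. C6-C1 rises to a double bond, while O3-C6, C1-C5 and C9-O10 each drop to a single bond. The product as drawn holds a six-membered ring with two ring oxygens.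

The forecaster reasoned that the acetyl group and O7 on either side of C5 made that carbon strongly electrophilic. It reasoned that O10 could reach C5 with small distortion of the rest of the chain. So C5-O10 should be the leading bond, with the new link already well formed at the saddle point. The forecaster assumed that O3 would attack C9 as a nucleophile. The forecaster thought the difluoromethyl side chain would pull electron density out of the aldehyde and make C9 more electrophilic. That bond should lag, with O3 and C9 still well apart. The forecaster argued that additions of this kind to carbonyl partners were fast. That speed should show in the barrier from the preformed complex. The forecaster also expected a large release of energy on closing the ring. With that release and the long lagging bond, the transition state should sit early, with the ring still quite open.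

Now to the optimised structure, and to the distances a chemist would draw on the saddle point. The oxygen of the aldehyde stands from the ketene carbon at a C5-O10 distance of 2.12 Å at the transition state. The forecast of 1.85 Å for C5-O10 was 0.27 Å too short. The second new link comes out with an O3-C9 distance of 2.25 Å. The forecast of 2.35 Å for O3-C9 was 0.10 Å too long, which counts as a hit. For comparison, the finished ring has a C5-O10 distance of 1.39 Å at the product end of the path and an O3-C9 distance of 1.43 Å.

Next comes the height of the climb, the figure a chemist asks for when planning a reaction. Barriers are counted from the complex of the two partners; unless something else is named they are given in electronic energy, in the gas phase, at ωB97X-D/def2-TZVP//B3LYP-D3(BJ)/def2-SVP. For the climb itself, keeping the structures of the saddle point and of the minima on both sides as B3LYP-D3(BJ)/def2-SVP gave them, the barrier in electronic energy above the complex of the two partners in the gas phase is 4.5 kcal/mol at B3LYP-D3(BJ)/def2-SVP, 6.4 kcal/mol at B3LYP-D3(BJ)/def2-TZVP, 9.0 kcal/mol at M06-2X/def2-TZVP, 7.9 kcal/mol at ωB97M-V/def2-TZVP and 8.6 kcal/mol at ωB97X-D/def2-TZVP. The blind forecast of 11.5 kcal/mol for the barrier in electronic energy above the complex of the two partners at ωB97X-D/def2-TZVP//B3LYP-D3(BJ)/def2-SVP in the gas phase was 2.9 kcal/mol too high. The step as a whole comes to a reaction energy of -25.6 kcal/mol in electronic energy between the minima at the two ends of the path at ωB97X-D/def2-TZVP//B3LYP-D3(BJ)/def2-SVP in the gas phase.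

What does each molecule pay to reach the saddle point? The electronic distortion energy of partner B at B3LYP-D3(BJ)/def2-SVP in the gas phase, 2.3 kcal/mol, is smaller than that of partner A, 11.3 kcal/mol. The contact between them brings an electronic interaction energy of -18.5 kcal/mol between the two distorted partners at the transition state at B3LYP-D3(BJ)/def2-SVP in the gas phase. A look at the frontier orbitals of the two molecules comes next. The gap from the HOMO of partner A to the LUMO of partner B at B3LYP-D3(BJ)/def2-SVP, 5.7 eV, and the gap from the HOMO of partner B to the LUMO of partner A at B3LYP-D3(BJ)/def2-SVP, 5.8 eV, are about the same.

That leaves the bonds themselves. Bond orders are Wiberg bond orders in the IAO basis and charges are IAO charges, at B3LYP-D3(BJ)/def2-SVP. How far have they come at the saddle point? The calculation has a C5-O10 bond order of 0.19 at the transition state and an O3-C9 bond order of 0.13. The old framework of partner A carries a C6-C1 bond order of 1.17, a C1-C5 bond order of 1.49 and an O3-C6 bond order of 1.66. C5-O10 has covered 19% of the way to its product bond order. O3-C9 has covered 13% of the way to its product bond order. On average the two forming bonds stand at 16% of their change in bond order. The blind forecast that the transition state would be early holds: the saddle point is early.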